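Notes to self, the bonds to make and break, by atom label, read off this drawing: `FC(F)(F)[C:2]1=[CH:4][C@@H:1](C2CC2)[O:9]1>>FC(F)(F)[C:2](/[CH:4]=[CH:1]/C1CC1)=[O:9]`.

The step drawn here, read from left to right, is a four-electron ring opening of a 2H-oxete.

O9-C1 breaks, and it is the one bond that goes outright. Every other change sits on a pair of atoms already bonded in the reactant, and no new pair of atoms gets a bond. O9-C2 rises to a double bond and becomes the carbonyl of the product. C4-C1 rises to a double bond as well. C2-C4, the double bond of the reactant, drops to a single bond.

The reactant is a ring of four atoms, three carbons and one oxygen, which makes it a cyclic enol ether. The product is an open chain, an enone: a trifluoromethyl ketone with an alkene on its carbonyl carbon. The two molecules are isomers.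

At the reacting atoms, C2 bears the trifluoromethyl group and C1 bears the cyclopropyl group. C1 is a stereocentre in the reactant and an alkene carbon in the product, so the stereocentre is gone. Across C4-C1 the drawn product is trans, with C2 and the cyclopropyl group on opposite sides.

The level is B3LYP-D3(BJ)/def2-SVP in the gas phase, for geometries and harmonic frequencies too; throughout this class one molecule becomes another; for both reaction energies the reactant side's energy is taken off the product side's: a difference between the reactant and the product, each at its lowest located minimum; each species counts as an ideal gas at 1 atm, 298.15 K. A correction of -1.5 kcal/mol leads from this step's reaction energy of -30.8 kcal/mol in electronic energy to -32.3 kcal/mol in free energy. The entropy term alone comes to -1.5 kcal/mol: as many molecules leave as entered, and what changes is mostly vibration. Taking every class together, over 14,077 computed steps in which one molecule becomes another, none larger than 26 non-hydrogen atoms, the corrections centre on a median of 0.0 kcal/mol, with four in five between -1.7 kcal/mol and +2.8 kcal/mol; for any such step of a class not counted here the electronic reaction energy stands as the estimate; margin 2.8 kcal/mol. -1.3 kcal/mol is the median correction of 319 counted steps of this one class; four in five of them lie from -2.0 kcal/mol to -0.7 kcal/mol; this step lies inside that range. The finer rule puts the reaction energy in free energy of a further step of the class at its electronic reaction energy less 1.3 kcal/mol, margin 0.7 kcal/mol (how far that range reaches from its median); what the margin covers is the correction's spread, not the error of a reaction energy. Worked on this step, the rule by the count of molecules keeps -30.8 kcal/mol; computed: -32.3 kcal/mol; 1.5 kcal/mol apart, inside the count's margin of 2.8 kcal/mol. The class's rule yields -30.8 kcal/mol less 1.3 kcal/mol, that is -32.1 kcal/mol, and leaves 0.2 kcal/mol to the computed -32.3 kcal/mol: inside the class's margin of 0.7 kcal/mol; of the two the class's rule lands nearer.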